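`CS[c:1]1o[cH:9][cH:5][cH:2]1.C/[CH:6]=[CH:3]/C#N`

Six atoms carry the whole change: C1, C2, C5 and C9 of the furan `CSc1ccco1` and C6 and C3 of the nitrile `C/C=C/C#N`; at the saddle point, which is endo, these reacting atoms form a ring of six. With its labels the step is `CS[c:1]1o[cH:9][cH:5][cH:2]1.C/[CH:6]=[CH:3]/C#N>>CS[C@:1]12O[C@H:9]([CH:5]=[CH:2]1)[C@H:3](C#N)[C@H:6]2C`. C1 bears the methylthio group and is bonded to the ring oxygen, as is C9. C6 bears a methyl group and C3 the cyano group. Two bonds form: C1-C6 is a new bond, and C9-C3 is a new bond as well. Within the furan, C1-C2 drops to a single bond, C5-C9 drops to a single bond, and C2-C5 rises to a double bond. In the alkene, C6-C3 drops to a single bond. The product `CS[C@@:1]12[CH:2]=[CH:5][C@@H:9](O1)[C@H:3](C#N)[C@H:6]2C` keeps the oxygen as a bridge between C1 and C9.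

The saddle point and the minima on both sides were optimised at B3LYP-D3(BJ)/def2-SVP in the gas phase; every other level enters as a single point on those structures. How high is the barrier of this step, and how does the number depend on the level that evaluates it? What does each of the two other levels do to it? One convention is needed here: unless something else is named, an energy here is an electronic energy at B3LYP-D3(BJ)/def2-SVP in the gas phase, and a barrier is counted from the separated molecules.

The shifts are taken before the barriers. For the next level in the series, going from B3LYP-D3(BJ)/def2-SVP to M06-2X/6-31G(d)//B3LYP-D3(BJ)/def2-SVP, in electronic energy in the gas phase, moves the barrier, counted from the separated molecules, by 0.2 kcal/mol, which counts as about the same. For the remaining level, going from B3LYP-D3(BJ)/def2-SVP to ωB97X-D/def2-SVP//B3LYP-D3(BJ)/def2-SVP, in electronic energy in the gas phase, raises the barrier, counted from the separated molecules, by 2.1 kcal/mol.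

The barriers themselves stand in the same order of levels: with the saddle point and the minima on both sides kept as optimised at B3LYP-D3(BJ)/def2-SVP, the barrier in electronic energy above the separated molecules in the gas phase comes to 18.4 kcal/mol at B3LYP-D3(BJ)/def2-SVP, 18.2 kcal/mol at M06-2X/6-31G(d) and 20.6 kcal/mol at ωB97X-D/def2-SVP.

What remains is the energy of the bicyclic product against the two starting molecules. At the level of the optimisation the step has a reaction energy of -8.4 kcal/mol in electronic energy between the separate, relaxed molecules of the two sides at B3LYP-D3(BJ)/def2-SVP in the gas phase. The next level in the series yields a reaction energy of -15.0 kcal/mol in electronic energy between the separate, relaxed molecules of the two sides at M06-2X/6-31G(d)//B3LYP-D3(BJ)/def2-SVP in the gas phase. The remaining single points come to a reaction energy of -14.2 kcal/mol in electronic energy between the separate, relaxed molecules of the two sides at ωB97X-D/def2-SVP//B3LYP-D3(BJ)/def2-SVP in the gas phase.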